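The ring of atoms in which the bonds change can be traced in this reaction: `C=CC[N+:2](=[CH2:4])[O-:7].O=C(C(F)(F)F)[CH:5]=[CH2:9]>>C=CC[N:2]1[CH2:4][CH2:9][C@H:5](C(=O)C(F)(F)F)[O:7]1`. At the saddle point the reacting atoms form a ring of five: N2, C4 and O7 from the nitrone, C5 and C9 from the vinyl group of the ketone. This transition state is exo, with the ketone's carbonyl group s-cis to the reacting C5-C9 double bond.

What does each partner bring to that ring? In the nitrone, C4 is a methylene end joined by a double bond to N2. N2 bears the formal positive charge and the allyl group, and O7 bears the formal negative charge on a single bond to N2. In the ketone, C5 and C9 are joined by a double bond. C9 is the methylene end, and C5 carries the carbonyl group, whose other side is the trifluoromethyl group.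

Which ends meet? The product answers that as drawn: C4 is bonded to C9, and O7 is bonded to C5. The carbon that bears the carbonyl group therefore ends up bonded to oxygen.

What happens to the bonds between these atoms? C4-C9 forms and O7-C5 forms, two new bonds in the same step. C4-N2 drops to a single bond, and C9-C5 drops to a single bond. N2-O7 is drawn single on both sides, and the formal charges on N2 and O7 are gone from the product.

What stays outside the change? The double bond of the allyl group, the carbonyl group and the trifluoromethyl group appear in the product as they appear in the reactants.

What has been built? The product is an isoxazolidine, a closed five-membered ring running N2, C4, C9, C5, O7. N2 keeps its allyl group, and C5 is a stereocentre as drawn, carrying hydrogen, O7, C9 and the trifluoroacetyl group.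

No structure was relaxed in a solvent: each number there rests on single points at the gas-phase geometries and is set against the gas phase; energies are electronic, at B3LYP-D3(BJ)/def2-SVP, the barrier counted from the complex of the two partners; 0.5 kcal/mol or less counts as about the same.

The calculation gives this step a barrier of 10.1 kcal/mol in the gas phase.

The conductor-like model lowers the barrier by 1.5 kcal/mol in acetonitrile and lowers it by 0.7 kcal/mol in toluene.

SMD lowers the barrier by 2.2 kcal/mol in acetonitrile and lowers it by 1.2 kcal/mol in toluene.

Between the conductor-like model and SMD the barrier differs most for acetonitrile: by 0.7 kcal/mol, SMD's being the lower.

Charges are IAO charges.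

The labelled atoms are N2, C4 and O7 of the nitrone and C5 and C9 of the vinyl group, and at them C4-C9 and O7-C5 form while C4-N2 and C9-C5 drop to single bonds.

Signs aside, the labelled atoms bear 0.15 e less charge at the transition state than at the reactant end of the path.

Take 100 steps computed alike whose labelled atoms bear over 0.10 e less charge, signs aside, at the transition state: acetonitrile in the conductor-like model lowers the barrier in 31 of them, leaves it about the same in 36 and raises it in 33; this step is among the 31 with the lower barrier; in SMD acetonitrile lowers this step's barrier.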